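Let us look at which groups sit where on the reacting atoms, starting from the drawing `C=C/[CH:5]=[N+:6](/C)[CH2-:4].FC(F)(F)[CH:3]=[CH2:2]>>C=C[C@@H:5]1[N:6](C)[CH2:4][CH2:2][C@H:3]1C(F)(F)F`. The dipole `C=C/[CH:5]=[N+:6](/C)[CH2-:4]` has a vinyl group on C5 and a methyl group on N6, and C4 is a methylene end. We see the partner `FC(F)(F)[CH:3]=[CH2:2]` with the trifluoromethyl group on C3, and C2 is a methylene end as well. The second reaction on the board is `C=C/[CH:5]=[N+:6](/C)[CH2-:4].NC(=O)[CH:3]=[CH2:2]>>C=C[C@H:5]1[N:6](C)[CH2:4][CH2:2][C@@H:3]1C(N)=O`: the same dipole, and the partner `NC(=O)[CH:3]=[CH2:2]` with the carbamoyl group on C3. Two bonds form in each reaction, C5-C3 and C4-C2, and a ring of five atoms closes. The one change sits directly on C3, an atom that takes on a new bond.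

A forecaster saw these structures before any calculation. The forecaster reasoned that the barrier would fall as the alkene became more electron-poor. It thought the carbamoyl carbonyl would pull the empty orbital of the double bond down and stabilize negative charge building on C3. It reasoned that the trifluoromethyl group would lower that orbital through its inductive pull alone, with no π system to share. The forecaster expected the carbamoyl member to have the lower barrier, and it guessed a size for the gap.

Let us fix our terms: energies are given in electronic energy at ωB97M-V/def2-TZVP//B3LYP-D3(BJ)/def2-SVP in the gas phase and a barrier is counted from the separated molecules, unless something else is named. The blind forecast that the carbamoyl member would have the lower barrier holds: the barrier in electronic energy above the separated molecules at ωB97M-V/def2-TZVP//B3LYP-D3(BJ)/def2-SVP in the gas phase for the trifluoromethyl member, -4.1 kcal/mol, is higher than that for the carbamoyl member, -8.2 kcal/mol. On the size of the gap, the blind forecast of 3.5 kcal/mol for the gap by which the carbamoyl member would lie below the other, both barriers taken in electronic energy above the separated molecules at ωB97M-V/def2-TZVP//B3LYP-D3(BJ)/def2-SVP in the gas phase, came out 0.6 kcal/mol too small, which counts as a hit. In the calculation, the barrier in electronic energy above the separated molecules at ωB97M-V/def2-TZVP//B3LYP-D3(BJ)/def2-SVP in the gas phase of the carbamoyl member lies 4.1 kcal/mol below that of the trifluoromethyl member.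

Now the transition state of each member. The trifluoromethyl member passes through an endo transition state with the reacting atoms in a ring of five atoms, and the carbamoyl member through an endo one, with the carbamoyl carbonyl s-cis to the reacting C3-C2 double bond. We start with C5-C3, the new bond at the changed atom. C5-C3 at the transition state of the carbamoyl member, 2.73 Å, is longer than that bond at the transition state of the trifluoromethyl member, 2.63 Å. Now the other new bond, joining the two methylene ends. C4-C2 at the transition state of the trifluoromethyl member, 2.35 Å, is longer than that bond at the transition state of the carbamoyl member, 2.30 Å. Within each member, C4-C2 at the transition state of the trifluoromethyl member, 2.35 Å, is shorter than C5-C3, 2.63 Å, and C5-C3 at the transition state of the carbamoyl member, 2.73 Å, is longer than C4-C2, 2.30 Å.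

We need one more term on the board: by bond order is meant the Wiberg bond order in the IAO basis, at B3LYP-D3(BJ)/def2-SVP. The two members are about the same in the share of its change in bond order that C5-C3 has made and the share of its change in bond order that C4-C2 has made, all at the transition state. As for the position on the path, the transition state is early in both members. At the end of the path stands the ring we drew, and the reaction energy in electronic energy between the separate, relaxed molecules of the two sides at ωB97M-V/def2-TZVP//B3LYP-D3(BJ)/def2-SVP in the gas phase for the trifluoromethyl member, -72.5 kcal/mol, is lower than that for the carbamoyl member, -70.6 kcal/mol.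

And how does the C5-C3 distance at the transition state go with the barrier in this pair?

In this pair the lower barrier in electronic energy above the separated molecules at ωB97M-V/def2-TZVP//B3LYP-D3(BJ)/def2-SVP in the gas phase goes with the longer C5-C3 distance at the transition state.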